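In `CO[C:7](=[CH2:1])[N-:2][N+:6]#[C:3]C[Si](C)(C)C>>CO[C:7]1=[N:2][N:6]=[C:3](C[Si](C)(C)C)[CH2:1]1`, a methoxy group sits on C7 and a trimethylsilylmethyl group sits on C3. C7 also carries the methylene end C1 through a double bond and is bonded to N2, which bears the formal negative charge. N2 is bonded to N6, which bears the formal positive charge and is triple-bonded to C3. The step drawn here, read from left to right, is a 1,5-electrocyclisation of an N-vinyl nitrile imine. The product `CO[C:7]1=[N:2][N:6]=[C:3](C[Si](C)(C)C)[CH2:1]1` contains a five-membered ring. One bond forms, C3-C1, and it closes that ring. The drawing demands further changes: C7-C1 drops to a single bond, N2-C7 rises to a double bond, and C3-N6 goes from triple to double. N2-N6 is drawn single on both sides, and what the calculation makes of it remains open. How far has the new bond come at the top of the path? Do the other bonds of the chain keep pace with it? Do the charges on the two carbons that meet shift on the way there?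

The optimised saddle point has a C3-C1 distance of 2.49 Å at the transition state, and the finished ring has a C3-C1 distance of 1.51 Å at the product end of the path. Bond orders are Wiberg bond orders in the IAO basis and charges are IAO charges, at B3LYP-D3(BJ)/def2-SVP. In terms of progress, C3-C1 has made 23% of its change in bond order at the transition state. The forming bond appears as C3-C1 with a bond order of 0.28. Around it, the carbon side of the chain shows C7-C1 with a bond order of 1.48 and N2-C7 with a bond order of 1.26. The remaining links of the chain show C3-N6 with a bond order of 2.04 and N2-N6 with a bond order of 1.31. As for the charges, the two carbons that meet carry C3 with a charge of 0.02 e at the reactant end of the path and C1 with a charge of -0.45 e. Moving along the path, the same two atoms show C3 with a charge of 0.08 e at the transition state and C1 with a charge of -0.44 e. Where does this point lie between reactant and product? In the calculation, the transition state is early, and the path runs in one stage.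

How high is the climb to this point? The setting, unless another is named: enthalpy, ωB97M-V/def2-TZVP//B3LYP-D3(BJ)/def2-SVP, the gas phase, with a barrier measured from the reactant at its lowest located minimum. The calculation gives a barrier of 11.9 kcal/mol above the reactant at its lowest located minimum, in enthalpy at ωB97M-V/def2-TZVP//B3LYP-D3(BJ)/def2-SVP in the gas phase. Where does the step end? The step ends with a reaction energy of -50.2 kcal/mol between the reactant and the product, each at its lowest located minimum, in enthalpy at ωB97M-V/def2-TZVP//B3LYP-D3(BJ)/def2-SVP in the gas phase.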